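The bonds to be made and broken can be read from the reaction as drawn: `CC(C)(C)[C:8]#[N+:2][S-:4].CS[CH:6]=[CH2:7]>>CS[C@@H:6]1[S:4][N:2]=[C:8](C(C)(C)C)[CH2:7]1`. As drawn, from left to right, this step is a 1,3-dipolar cycloaddition of a nitrile sulfide to an alkene. Two bonds form, C8-C7 and S4-C6. No bond breaks outright: C8-N2 drops to a double bond, and C7-C6 drops to a single bond.

One molecule is the nitrile sulfide `CC(C)(C)[C:8]#[N+:2][S-:4]`, a chain of three atoms in which C8 is triple-bonded to N2 and N2 is singly bonded to S4. As drawn, N2 carries the formal positive charge and S4 the formal negative charge. C8 bears a tert-butyl group and no hydrogen. The other molecule is methyl vinyl sulfide, `[CH2:7]=[CH:6]SC`, with a double bond between C6 and C7. C6 bears one hydrogen and a methylthio group, attached through its sulfur atom. C7 is a methylene end with two hydrogens. The drawing fixes the pairing: C8, the carbon end of the chain, meets the methylene end C7, and S4, the sulfur end of the chain, meets C6, the carbon with the methylthio group.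

The product `CS[C@H:6]1[CH2:7][C:8](C(C)(C)C)=[N:2][S:4]1` is a five-membered ring of C6, S4, N2, C8 and C7, drawn with no formal charges. C6 now bears S4, C7, the methylthio group and one hydrogen, and it is drawn in one configuration. C7 is a ring methylene joined to C6 and C8, and C8 bears the tert-butyl group and a double bond to N2.

Counted from the complex of the two partners: electronic energies, gas phase, geometries from B3LYP-D3(BJ)/def2-SVP throughout. The two molecules first bind to a complex that lies 11.6 kcal/mol below them at B3LYP-D3(BJ)/def2-SVP; from the separated molecules the saddle point stands at 0.8 kcal/mol: the barriers here count from the complex, where the climb starts. The depth of the complex is no sharp number here: in a double-zeta basis close partners borrow each other's basis functions, and that lowers both the complex and the transition state by a few kcal/mol against the separated molecules. At B3LYP-D3(BJ)/def2-SVP this step's barrier is 12.4 kcal/mol, at B3LYP-D3(BJ)/def2-TZVP 12.6 kcal/mol: a move by +0.2 kcal/mol. Of its class 667 steps are computed alike: for them that move has a median of +0.7 kcal/mol, and eight of ten lie between +0.1 kcal/mol and +1.1 kcal/mol: this step lies inside that span. Add the class's median to a barrier at B3LYP-D3(BJ)/def2-SVP: in eight of ten or more of these steps the sum lay within 0.6 kcal/mol of the barrier at B3LYP-D3(BJ)/def2-TZVP; on a next step of the class allow for as much. On this step itself 12.4 kcal/mol with the median added gives 13.1 kcal/mol, 0.5 kcal/mol from the 12.6 kcal/mol at B3LYP-D3(BJ)/def2-TZVP: within that allowance; without the median added the miss is 0.2 kcal/mol; this step is itself among the 667 steps counted.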